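The forecaster could see the structures, the bonds that change, the level and the medium, and it could see no number of the calculation. The reaction as drawn is `C(=C\c1ccc(cc1)OC)/c1cc(O[C@@H]2C[C@@H]([C@@H:6]([C@H:8]([C@H]2O)O)[O:9][C:4](=[O:7])C)CO)cc(c1)O>>[C@@H]1(O)[C:8](O)=[CH:6][C@H](C[C@H]1Oc1cc(O)cc(c1)/C=C/c1ccc(OC)cc1)CO.[OH:7][C:4](C)=[O:9]`. In kind, the step is a loss of acetic acid from an acetate.

The acetate stands on a ring of six carbon atoms, and that ring also carries hydroxyl groups, a hydroxymethyl group and an ether oxygen. O7 is the carbonyl oxygen of the acetate, O9 joins C4 to C6, and C8 carries a hydroxyl group and H8. Between reactant and products, O7-H8 forms, C6-O9 and C8-H8 break, C6-C8 becomes double, C4-O7 turns into a single bond and O9-C4 rises to a double bond. The products are acetic acid and a ring alkene with its hydroxyl group on C8.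

The forecaster reasoned that O7 would reach across to take H8 from C8 in one step with the cleavage of C6-O9. The forecaster assumed that in the gas phase the acetate would have to leave as an internally paired and partly ionic unit. It expected the cleavage of C6-O9 to be further advanced than the proton transfer, with some cationic character on C6. That centre should gain moderate stabilisation as a secondary one, yet the neighbouring oxygen substituents should disfavour positive charge there. The hydroxyl group on C8 was thought to make H8 somewhat more acidic and to help the developing double bond. The forecaster judged that these effects would partly offset one another. The forecaster pictured a stretched C6-O9 bond and H8 somewhat closer to O7 than to C8.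

OrbMol v2 (a neural network potential) produced the energies and structures. The potential aims to copy ωB97M-V in def2-TZVPD. Electronic energies were corrected by a small network trained on related steps at the potential's target DFT level. Barriers count from the minimum at the start of the path, as gas-phase free energy (298 K and 1 atm, low modes after Grimme). For the overall step the computation shows a -5.1 kcal/mol reaction energy between the two end minima, with the products together as one complex. The climb is described by an activation barrier of 41.1 kcal/mol. The blind guess of 44.0 kcal/mol for the barrier lies 2.9 kcal/mol over the calculated value. One starting conformer lies behind the barrier.

Turning to the structures, the bond between C8 and H8 appears with C8-H8 at 1.09 Å at the start of the path beside C8-H8 of length 1.26 Å at the transition state. The bond orders are Wiberg's, computed with GFN2-xTB. Within the acetate unit the calculation returns a bond order of 1.46 for C4-O7 at the transition state and a bond order of 1.45 for O9-C4, and the ring carbons carry a bond order of 1.31 for C6-C8. The three bonds drawn as forming or breaking show a bond order of 0.50 for C8-H8, a bond order of 0.28 for C6-O9 and a bond order of 0.30 for O7-H8.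

The carbon-oxygen bond that breaks comes with a C6-O9 separation of 1.44 Å at the start of the path beside C6-O9 measuring 2.09 Å at the saddle. The forecast of 2.15 Å for C6-O9 is 0.06 Å longer than the calculated value. The new bond to H8 comes out with an O7-H8 distance of 0.98 Å at the product end and O7-H8 measuring 1.39 Å at the transition state. The guess of 1.25 Å for O7-H8 is 0.14 Å shorter than the calculated value. The guess that H8 would lie closer to O7 than to C8 at the transition state did not hold. Not drawn is a hydrogen bond at the end, from the former H8 to a hydroxyl oxygen. The drawing leaves out a hydrogen bond from a hydroxyl hydrogen to O9, present at the transition state and at the end. The thermal terms were taken from the uncorrected potential.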